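`[n:1]1[c:4](-[c:6]2[cH:7]ncc[c:5]2[CH3:8])[c:2]2[cH:3]nn(c2nc1)CCN1CCCCC1`

The part that moves is the single bond C6-C4, which ties a pyridine ring to the pyrimidine half of a fused bicycle: `[n:1]1[c:4](-[c:6]2[cH:7]ncc[c:5]2[CH3:8])[c:2]2[cH:3]nn(c2nc1)CCN1CCCCC1`. No bond forms or breaks: this is the passage of two linked aromatic rings through one plane. The pyrazole half of the bicycle carries an ethyl chain ending in a piperidine, and that tail sits far from the bond in question. Around C6-C4, C5 bears a methyl group, C7 bears a hydrogen, C2 belongs to a fused ring and N1 is bare. OrbMol v2 (a neural network potential) produced energies and coordinates.

The forecaster read N1, bare of hydrogen, as the open neighbour on the bicycle side, and took C2, the ring-fusion carbon, as the atom that brought H3 into a peri position, though the splay of the pyrazole ring set that hydrogen farther from the moving bond than in a fused pair of six-membered rings. The forecaster judged this passage the easier of the two flat forms, with the methyl on C5 pointing at the unhindered nitrogen, where it met only a lone pair and perhaps a weak attraction from its hydrogens, while H7 pressed on H3. That left two contacts of middling cost, methyl against nitrogen and a meeting of hydrogens like the one in a biphenyl, softened somewhat by the splay. Overlap between the two electron-poor rings was thought to win a little energy back at planarity, and widening bond angles to relieve some of the strain, which kept the forecast barrier modest. The opposite flat form, with the methyl against H3, looked far costlier, but it lay off this path. At the minimum, the forecaster reasoned, the lone methyl and the peri hydrogen would turn the rings well out of plane, and the open nitrogen side would stop that turn short of perpendicular.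

Now the numbers from the run. Gas-phase electronic energy is meant, counted from the starting minimum, save where noted. The passage carries a 3.9 kcal/mol barrier in electronic energy, alongside a barrier of 5.0 kcal/mol in free energy at 298 K, low modes treated after Grimme. The path started from one starting conformer. The guess for the barrier in electronic energy, 5.0 kcal/mol, turned out 1.1 kcal/mol too high. The potential aims to copy ωB97M-V with def2-TZVPD.

Turn next to the shape. The twist of one ring against the other is about 45° at the start, 0° in the transition state and about 45° at the end. The guess for the twist at the start, 55°, lay about 10° too wide. Picture the pyridine swinging through the plane of the bicycle. At the saddle point C5 faces N1 and C7 faces C2. At the saddle point the torsion angle C5-C6-C4-C2 comes to 180°. Two contacts carry the story at that moment. On the edge where C5 faces N1, the closest contact at the transition state is H8···N1 at 2.53 Å. On the edge where C7 faces C2, the closest contact at the saddle point is H7···H3 at 1.87 Å. The bond and the angle beside it tell the rest. The angle C6-C4-C2 runs from 122° at the start to 125° at the saddle point and to 122° at the end. C6-C4 is 1.48 Å at the start, 1.49 Å in the transition structure and 1.48 Å at the end.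

Start and end are the same drawing. End minus start is 0.0 kcal/mol in electronic energy, too little to call one the lower. In free energy at 298 K the end lies at 0.1 kcal/mol against the start. The passage with C5 facing C2 was not computed.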